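The cyclopentyl member is `C[C@@:2]1([CH:6]=O)[CH:9]=[CH:7][CH:1]=[C:4]1C1CCCC1>>C[C:2]1=[C:4](C2CCCC2)[CH:1]=[CH:7][C@H:9]1[CH:6]=O`, and the 4-(trifluoromethyl)phenyl member is `C[C@:2]1([CH:6]=O)[CH:9]=[CH:7][CH:1]=[C:4]1c1ccc(C(F)(F)F)cc1>>C[C:2]1=[C:4](c2ccc(C(F)(F)F)cc2)[CH:1]=[CH:7][C@@H:9]1[CH:6]=O`. As drawn, from left to right, either reaction is a [1,5]-sigmatropic shift of an acyl group around a cyclopentadiene ring.

What stays the same in the cyclopentyl member and the 4-(trifluoromethyl)phenyl member is the ring and every bond change on it. Each reactant is a cyclopentadiene, a ring of five carbon atoms with two double bonds. Its saturated ring carbon is C2, which carries a methyl group and a formyl group whose carbon is C6. The ring double bonds are C9-C7 and C1-C4, and C2 is bonded to both C9 and C4. In the reaction, C6-C9 forms and C6-C2 breaks, so the formyl group comes to stand on C9, a ring neighbour of C2. As drawn, C2-C4 rises to a double bond and C7-C1 rises to a double bond, while C9-C7 drops to a single bond and C1-C4 drops to a single bond.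

The one group that is changed stands on C4. In the cyclopentyl member it is a saturated ring of five carbon atoms; in the 4-(trifluoromethyl)phenyl member it is a benzene ring with a trifluoromethyl group para to the point of attachment. C4 is an end of neither the bond that forms nor the bond that breaks; it is bonded directly to C2, the atom that loses C6. Each product is again a cyclopentadiene. Its saturated ring carbon is C9, which bears a hydrogen and the formyl group, while C2 keeps the methyl group and C4 keeps the changed group, one at each end of the ring double bond between them.

Which barrier is the lower is said only for gaps over 1.0 kcal/mol; the two barriers have one kind of zero: the reactant at its lowest located minimum; each structure is the one optimised at B3LYP-D3(BJ)/def2-SVP, whatever the level of its energy; the barriers are told in electronic energy, in the gas phase. The cyclopentyl member comes to a barrier of 13.5 kcal/mol at B3LYP/def2-SVP, the 4-(trifluoromethyl)phenyl member to one of 14.9 kcal/mol, a gap of 1.4 kcal/mol with the cyclopentyl member as the lower. The cyclopentyl member's barrier stands at 15.0 kcal/mol and the 4-(trifluoromethyl)phenyl member's at 16.1 kcal/mol at B3LYP-D3(BJ)/def2-SVP; between the two lies a gap of 1.1 kcal/mol, the cyclopentyl member being the lower. With the change of level the cyclopentyl member's barrier moves by +1.5 kcal/mol and the 4-(trifluoromethyl)phenyl member's by +1.2 kcal/mol; the 4-(trifluoromethyl)phenyl member's barrier less the cyclopentyl member's makes a gap of +1.4 kcal/mol before the change and of +1.1 kcal/mol after, a move of 0.3 kcal/mol. Over 155 counted pairs, made of 129 reactions of this class, a barrier's move has a median size of 0.6 kcal/mol, a gap's move one of 0.3 kcal/mol, and eight of ten gaps move by no more than 0.6 kcal/mol; the order that is called at B3LYP/def2-SVP, in 65 pairs, stands at B3LYP-D3(BJ)/def2-SVP in 56, is turned round in none and is too close to call in 9; this pair is among those counted. Turning to a further pair of the class, the gap at B3LYP-D3(BJ)/def2-SVP is usually found within 0.6 kcal/mol of the gap at B3LYP/def2-SVP; the barriers themselves move at least twice as far: 0.6 kcal/mol in the median against 0.3 kcal/mol; what is counted is how the change of level carries through a pair, not the error of either level. Worked on this pair: a move of 0.3 kcal/mol, within the 0.6 kcal/mol that eight of ten keep; and the order stands: the lower barrier is the cyclopentyl member's at B3LYP/def2-SVP and at B3LYP-D3(BJ)/def2-SVP.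

How often such an estimate holds was counted on some computed cases of the class; for further cases it may hold less often.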